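Here is the drawing: `C=C/[CH:3]=[N+:4](/C)[CH2-:6].c1cc(C[C:1]#[CH:9])co1>>C=C[C@H:3]1[N:4](C)[CH2:6][CH:9]=[C:1]1Cc1ccoc1`. The forecaster thought of a high-energy dipole on the left side. It expected a small frontier-orbital gap from such a dipole.

The step drawn here, read from left to right, is a 1,3-dipolar cycloaddition of an azomethine ylide to an alkyne. Partner A is `C=C/[CH:3]=[N+:4](\[CH2-:6])C`, which bears C3, N4 and C6, and partner B is `[CH:9]#[C:1]Cc1ccoc1`, which bears C1 and C9.

I read the atoms one by one. N4 carries a methyl group and stands in the middle of the three-atom unit. C3 carries the vinyl group. C6 is a bare methylene end. On the other side, C1 carries the furylmethyl group and C9 carries only a hydrogen. C3-C1 forms. C6-C9 forms. C1-C9 is drawn triple on the left and double on the right, and C3-N4 is drawn double on the left and single on the right. The new ring holds five atoms: C3, N4, C6, C9 and C1. That is what the drawing gives me. Back to the forecaster.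

The forecaster reasoned that the vinyl group would share the charge of C3 and calm the dipole somewhat. It reasoned that the alkyne, with only an alkyl group, would offer no strong electronic match. It still expected the energy of the dipole to keep the barrier in check, and it guessed a figure for the climb above the complex. The forecaster reasoned that the two new bonds should differ at the transition state. C6-C9 should be the shorter, since it would join the two least substituted ends. The forecaster thought that C6 would also be the more nucleophilic end. C3-C1 should stay longer, since it would join the two substituted carbons. The forecaster judged that these distances would mean a central transition state.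

Now I turn to the calculation and settle the convention. What follows is electronic energy at ωB97M-V/def2-TZVP on geometries from B3LYP-D3(BJ)/def2-SVP in the gas phase, with each barrier counted from the complex of the two partners, wherever nothing else is named. I begin with the height of the step. One set of structures, the saddle point and the minima on both sides as optimised at B3LYP-D3(BJ)/def2-SVP, gives a barrier in electronic energy above the complex of the two partners in the gas phase of 5.5 kcal/mol at B3LYP-D3(BJ)/def2-SVP, 7.0 kcal/mol at B3LYP-D3(BJ)/def2-TZVP, 5.0 kcal/mol at PBE0-D3(BJ)/def2-TZVP, 8.5 kcal/mol at ωB97X-D/def2-TZVP and 6.8 kcal/mol at ωB97M-V/def2-TZVP. The blind forecast of 14.0 kcal/mol for the barrier in electronic energy above the complex of the two partners at ωB97M-V/def2-TZVP//B3LYP-D3(BJ)/def2-SVP in the gas phase turned out 7.2 kcal/mol too high. The path has a single stage. Beyond the saddle point I reach the product, with a -76.5 kcal/mol reaction energy between the minima at the two ends of the path, in electronic energy at ωB97M-V/def2-TZVP//B3LYP-D3(BJ)/def2-SVP in the gas phase.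

Where does the climb go? Partner A asks for 5.9 kcal/mol of electronic energy to distort partner A into its transition-state shape at B3LYP-D3(BJ)/def2-SVP in the gas phase. Partner B asks for 7.1 kcal/mol of electronic energy to distort partner B into its transition-state shape at B3LYP-D3(BJ)/def2-SVP in the gas phase. The two distorted partners then meet, and the calculation has an electronic interaction energy of -17.0 kcal/mol between the two distorted partners at the transition state at B3LYP-D3(BJ)/def2-SVP in the gas phase.

Now the geometry. I take the bond between the two substituted carbons: the optimised saddle point has a C3-C1 distance of 2.63 Å at the transition state. The forecast of 2.45 Å for C3-C1 turned out 0.18 Å too short. The other new bond comes next, and there I find a C6-C9 distance of 2.30 Å. The forecast of 2.20 Å for C6-C9 turned out 0.10 Å too short, which counts as a hit. At the end of the path I read a C3-C1 distance of 1.52 Å at the product end of the path and a C6-C9 distance of 1.50 Å.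

Distances are one view of the saddle point. Bond orders are another. The charges are IAO charges and the bond orders are of Wiberg's kind, in the IAO basis, at B3LYP-D3(BJ)/def2-SVP. The new bonds carry a bond order of 0.16 for C3-C1 at the transition state and a bond order of 0.28 for C6-C9. In the old frame I read a bond order of 1.28 for C3-N4, a bond order of 2.59 for C1-C9 and a bond order of 1.32 for N4-C6. As for charge, partner A has given up 0.11 e of charge at the transition state, and partner B has taken up 0.11 e of charge at the transition state. I also note a synchronicity of 0.75 at the transition state. Now each new bond on its way. C3-C1 has covered 16% of the way to its product bond order at the transition state, and C6-C9 has covered 26% of the way to its product bond order. One number remains for how far the bonds have come. The two forming bonds have made 21% of their change in bond order on average. The blind forecast that the transition state would be central does not hold: the saddle point is early.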